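`CC[N+:5](=[CH2:3])[O-:2].FC(F)[C:8]#[CH:9]`

The ring in which the bonds change has five atoms, O2, N5, C3, C9 and C8, and it is assembled from the two reactants in `CC[N+:5](=[CH2:3])[O-:2].FC(F)[C:8]#[CH:9]>>CC[N:5]1[CH2:3][CH:9]=[C:8](C(F)F)[O:2]1`. One reactant is a nitrone: N5 carries a formal positive charge, an ethyl group, a double bond to the methylene carbon C3 and a single bond to O2, which carries a formal negative charge. The other reactant is a terminal alkyne, in which C8 and C9 share a triple bond; C9 bears one hydrogen, and C8 bears a difluoromethyl group. C3-C9 forms between the methylene end of the nitrone and the hydrogen-bearing alkyne carbon, and in the same step O2-C8 forms between the oxygen end and the carbon bearing the difluoromethyl group. C3-N5 drops to a single bond, C9-C8 drops from a triple to a double bond, and the formal charges on N5 and O2 are gone. The product is a neutral ring of five atoms, with C3 now saturated and O2 now bonded to a carbon of the ring double bond.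

This reaction's class has a card (a summary in numbers, counted over reactions of one class), which rests on 55 reactions of our own computing; each is, as drawn, a 1,3-dipolar cycloaddition of a nitrone to an alkyne; they all pair a nitrone with a terminal alkyne; the card takes, of each reaction, the path that bonds the substituted carbon of the alkyne to the oxygen end of the dipole. The setting: electronic energy, ωB97M-V/def2-TZVP//B3LYP-D3(BJ)/def2-SVP, the gas phase; a barrier is measured from the separated molecules. The card's barriers have a median of 10.6 kcal/mol; eight of ten lie between 8.0 kcal/mol and 12.7 kcal/mol. On its own members, one left out at a time, the card's estimate errs by 1.5 kcal/mol on the mean and stays within two kcal/mol for 67% of them. For this reaction the estimate, the median of the other members, is 10.6 kcal/mol. The calculation on this reaction itself puts the barrier at 8.7 kcal/mol. Among the card's barriers this one lies inside the span that holds eight of ten. Estimate and calculation lie 1.9 kcal/mol apart, the estimate too high; on the mean the card errs by 1.5 kcal/mol, so this miss is the larger. At the saddle point, for C3-C9 the card's middle eight tenths run from 2.13 Å to 2.20 Å, the card's estimate is 2.16 Å, the calculated length 2.17 Å; for O2-C8 the card's middle eight tenths run from 2.07 Å to 2.24 Å, the card's estimate is 2.16 Å, the calculated length 2.12 Å.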